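What changes in `CO[C:8](=O)[C@@:7]1(C)[CH:1]=[CH:4][CH:9]=[C:3]1CC#N>>CO[C:8](=O)[C@@:3]1(CC#N)[C:7](C)=[CH:1][CH:4]=[CH:9]1`, and how high is the barrier of this step?

C8-C3 has to be made and C8-C7 has to be broken. The step drawn here, read from left to right, is a [1,5]-sigmatropic shift of an acyl group around a cyclopentadiene ring.

Start with the reactant, and walk around its ring. Five carbons make it up: C7, C1, C4, C9 and C3, in that order, with C3 joined back to C7. C7 is the one saturated ring atom and a stereocentre as drawn. It has four carbon neighbours: C1 and C3 in the ring, a methyl group, and C8, the carbonyl carbon of the ester group. C8 also bears a carbonyl oxygen and a methoxy group, and all of these stay with it through the step. The ring's two double bonds lie between C1 and C4 and between C9 and C3, with a single bond between C4 and C9. C1, C4 and C9 each carry one hydrogen. C3 carries the cyanomethyl group, a methylene with a cyano group at its end.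

C7 and C3 are ring neighbours, and the ester group passes from the one atom to the other. In the same step C7-C1 rises to a double bond, C9-C4 rises to a double bond, C3-C9 drops to a single bond and C4-C1 drops to a single bond. The five-membered ring remains in the product. Its saturated atom and stereocentre is now C3, which bears the ester group and the cyanomethyl group, and C7 is now a doubly bonded ring carbon bearing the methyl group.

Barriers from the reactant at its lowest located minimum, in electronic energy, in the gas phase, on geometries optimised at B3LYP-D3(BJ)/def2-SVP. The barrier of this step: 31.1 kcal/mol at B3LYP-D3(BJ)/def2-SVP; 33.9 kcal/mol at ωB97M-V/def2-TZVP; the move, +2.8 kcal/mol. Over 60 steps of the class, computed alike, that change has a median of +2.2 kcal/mol; its middle eight tenths run from 0.0 kcal/mol to +3.2 kcal/mol: this step lies inside that span. Add the class's median to a barrier at B3LYP-D3(BJ)/def2-SVP: in eight of ten or more of these steps the sum lay within 2.2 kcal/mol of the barrier at ωB97M-V/def2-TZVP; on a next step of the class allow for as much. Tried on this step: 33.3 kcal/mol expected, 33.9 kcal/mol found at ωB97M-V/def2-TZVP: off by 0.6 kcal/mol, inside the allowance.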